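`CC(=O)[CH:3]=[N+:4]=[N-:1].CC[C:8]#[C:9]C`

The single change between the two reactions is the group on C8 of the alkyne: an ethyl group in `CC[C:8]#[C:9]C`, a hydroxymethyl group in `C[C:9]#[C:8]CO`. Everything else is shared, including the other reactant, `CC(=O)[CH:3]=[N+:4]=[N-:1]`. The ethyl member is drawn as `CC(=O)[CH:3]=[N+:4]=[N-:1].CC[C:8]#[C:9]C>>CC[C:8]1=[C:9](C)[C@H:3](C(C)=O)[N:4]=[N:1]1`, the hydroxymethyl member as `CC(=O)[CH:3]=[N+:4]=[N-:1].C[C:9]#[C:8]CO>>CC(=O)[C@H:3]1[N:4]=[N:1][C:8](CO)=[C:9]1C`. In each, two bonds form, C3-C9 and N1-C8, and a ring of five atoms closes, made up of C3, N4, N1, C8 and C9. C3-N4 drops to a single bond, and C8-C9 from a triple to a double bond. The varied group sits directly on a reacting atom: C8 gains a bond to N1, while C9, at the other end of the triple bond, carries a methyl group in both reactions and gains the bond to C3.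

What does this exchange do to the barrier? At the transition state, does it touch N1-C8, the bond on the changed atom, or does C3-C9 respond as well? And where does the step end in each case?

Unless something else is named, barriers are counted from the separated molecules and given in electronic energy, in the gas phase, at ωB97M-V/def2-TZVP//B3LYP-D3(BJ)/def2-SVP. In the calculation, from the ethyl member to the hydroxymethyl member the barrier in electronic energy above the separated molecules at ωB97M-V/def2-TZVP//B3LYP-D3(BJ)/def2-SVP in the gas phase goes down by 1.4 kcal/mol, from 20.2 kcal/mol to 18.8 kcal/mol.

Now the two transition states. Each has its reacting atoms in a ring of five atoms, and each is s-trans at the carbonyl group on C3. By bond order is meant the Wiberg bond order in the IAO basis, at B3LYP-D3(BJ)/def2-SVP. Start with N1-C8, on the changed atom, then C3-C9 across the ring: how long is each, how much of its change in bond order has it made, and how evenly do the two move? The two members are about the same in the C3-C9 distance, the N1-C8 distance, the mean share of their change in bond order that the two forming bonds have made and the synchronicity, all at the transition state. For the balance between the two bonds within a single member, at the transition state of the ethyl member, C3-C9 and N1-C8 are about equally far along. As for the position along the path, the transition state is early in both members.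

The step ends in `CCC1=C(C)[C@H](C(C)=O)N=N1` and in `CC(=O)[C@H]1N=NC(CO)=C1C`. For the energy of that end point, the reaction energy in electronic energy between the separate, relaxed molecules of the two sides at ωB97M-V/def2-TZVP//B3LYP-D3(BJ)/def2-SVP in the gas phase for the ethyl member, -48.9 kcal/mol, is higher than that for the hydroxymethyl member, -50.3 kcal/mol.

For comparison, the barrier in electronic energy above the separated molecules at B3LYP-D3(BJ)/def2-SVP in the gas phase for the hydroxymethyl member, 14.7 kcal/mol, is lower than that for the ethyl member, 16.1 kcal/mol.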